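In `O=[C:6]=[CH:7]Cl`, C7 carries a chlorine atom and a hydrogen atom and is double-bonded to C6, the central ketene carbon, which also bears a doubly bonded oxygen. In `CC[C:3](C)=[C:1]=O`, C3 carries a methyl group and an ethyl group and is double-bonded to C1, the central ketene carbon of this partner, which likewise bears a doubly bonded oxygen. As drawn, from left to right, this step is a [2+2] cycloaddition of two ketenes to a cyclobutane-1,3-dione. Two bonds form, C7-C1 and C6-C3, and each joins the substituted end of one ketene to the central carbon of the other. C7-C6 and C3-C1 each drop to a single bond. The drawn product `CC[C@]1(C)C(=O)[C@H](Cl)C1=O` has a four-membered carbon ring in which the two carbonyl carbons stand opposite each other.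

The saddle point and the minima on both sides were optimised at B3LYP-D3(BJ)/def2-SVP; every other level is a single point on those geometries. How high is the barrier at the geometry's own level? What does each single point give for the barrier and the reaction energy, and what is its shift against the geometry's own level? For the energies, the level is B3LYP-D3(BJ)/def2-SVP in the gas phase and the energies are given in electronic energy, unless something else is named; a barrier is counted from the separated molecules. The optimised saddle point presents a 16.8 kcal/mol barrier in electronic energy above the separated molecules at B3LYP-D3(BJ)/def2-SVP in the gas phase. Across the whole step the calculation has a -35.0 kcal/mol reaction energy in electronic energy between the separate, relaxed molecules of the two sides at B3LYP-D3(BJ)/def2-SVP in the gas phase.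

The first single point keeps the basis set and carries no dispersion term. It yields a 23.0 kcal/mol barrier in electronic energy above the separated molecules at B3LYP/def2-SVP//B3LYP-D3(BJ)/def2-SVP in the gas phase. For the step as a whole it yields a -27.5 kcal/mol reaction energy in electronic energy between the separate, relaxed molecules of the two sides at B3LYP/def2-SVP//B3LYP-D3(BJ)/def2-SVP in the gas phase. At B3LYP-D3(BJ)/def2-SVP, in electronic energy, the D3(BJ) dispersion term lowers the barrier, counted from the separated molecules, by 6.2 kcal/mol.

The next single point changes the basis set. Here the calculation finds a 22.3 kcal/mol barrier in electronic energy above the separated molecules at B3LYP/6-31G(d)//B3LYP-D3(BJ)/def2-SVP in the gas phase. The step as a whole comes to a -29.0 kcal/mol reaction energy in electronic energy between the separate, relaxed molecules of the two sides at B3LYP/6-31G(d)//B3LYP-D3(BJ)/def2-SVP in the gas phase. In electronic energy in the gas phase, the change from B3LYP-D3(BJ)/def2-SVP to B3LYP/6-31G(d)//B3LYP-D3(BJ)/def2-SVP raises the barrier, counted from the separated molecules, by 5.5 kcal/mol.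

The last single point changes both the functional and the basis set. It returns a 22.7 kcal/mol barrier in electronic energy above the separated molecules at M06-2X/def2-TZVP//B3LYP-D3(BJ)/def2-SVP in the gas phase. The step as a whole comes to a -31.2 kcal/mol reaction energy in electronic energy between the separate, relaxed molecules of the two sides at M06-2X/def2-TZVP//B3LYP-D3(BJ)/def2-SVP in the gas phase. In electronic energy in the gas phase, the change from B3LYP-D3(BJ)/def2-SVP to M06-2X/def2-TZVP//B3LYP-D3(BJ)/def2-SVP raises the barrier, counted from the separated molecules, by 5.9 kcal/mol.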